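Question: for the step `C/[N:7]=[C:1](/C)[C@H:2](N)[OH:3]>>C[N:7]1[C@:1](C)([OH:3])[C@H:2]1N`, how high is the barrier, and how does the number depend on the level at which the energy is evaluated?

Answer. Start from the structures as drawn. In `C/[N:7]=[C:1](/C)[C@H:2](N)[OH:3]` the imine carbon C1 carries a methyl group and is double-bonded to N7, which carries a methyl group of its own. C1 is also joined to C2, a carbon that holds a hydrogen, an amino group and the hydroxyl oxygen O3. In `C[N:7]1[C@H:2](N)[C@@:1]1(C)[OH:3]` the nitrogen N7 is bonded to both C1 and C2, so a three-membered ring of one nitrogen and two carbons has closed, and the hydroxyl group now sits on C1 beside the methyl group.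

Reading one drawing against the other gives the bonds that change. C2-N7 forms. C1-O3 forms. C2-O3 breaks. C1-N7 drops to a single bond. The hydroxyl group thus passes from C2 to its neighbour C1 while N7 takes the place left on C2. At the saddle point the reacting atoms form a ring of four atoms: C1, C2, O3 and N7.

Two questions are open. What does it cost to reach this saddle point? And by how much does the answer differ when other levels are applied as single points to the optimised structures?

The convention comes before any energy: barriers are counted from the minimum at the reactant end of the path; unless something else is named they are given in electronic energy, in the gas phase, at B3LYP-D3(BJ)/def2-SVP. For the geometry's own level the calculation finds a barrier of 57.4 kcal/mol in electronic energy above the minimum at the reactant end of the path at B3LYP-D3(BJ)/def2-SVP in the gas phase. The product side lies at a reaction energy of 11.6 kcal/mol in electronic energy between the minima at the two ends of the path at B3LYP-D3(BJ)/def2-SVP in the gas phase.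

Next, the same level with its dispersion term taken away. Here the result is a barrier of 57.8 kcal/mol in electronic energy above the minimum at the reactant end of the path at B3LYP/def2-SVP//B3LYP-D3(BJ)/def2-SVP in the gas phase. As for that term itself, at B3LYP-D3(BJ)/def2-SVP, in electronic energy, the D3(BJ) dispersion term moves the barrier, counted from the minimum at the reactant end of the path, by 0.4 kcal/mol, which counts as about the same. The accompanying value for the whole step is a reaction energy of 11.3 kcal/mol in electronic energy between the minima at the two ends of the path at B3LYP/def2-SVP//B3LYP-D3(BJ)/def2-SVP in the gas phase.

Two levels remain, and they share the other basis set. One of them yields a barrier of 62.1 kcal/mol in electronic energy above the minimum at the reactant end of the path at M06-2X/def2-TZVP//B3LYP-D3(BJ)/def2-SVP in the gas phase. In terms of the shift, set against B3LYP-D3(BJ)/def2-SVP, M06-2X/def2-TZVP//B3LYP-D3(BJ)/def2-SVP raises the barrier, counted from the minimum at the reactant end of the path, by 4.7 kcal/mol, both in electronic energy in the gas phase. Between the two minima it has a reaction energy of 9.7 kcal/mol in electronic energy between the minima at the two ends of the path at M06-2X/def2-TZVP//B3LYP-D3(BJ)/def2-SVP in the gas phase.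

The remaining level returns a barrier of 59.8 kcal/mol in electronic energy above the minimum at the reactant end of the path at ωB97M-V/def2-TZVP//B3LYP-D3(BJ)/def2-SVP in the gas phase. For the step as a whole it has a reaction energy of 11.2 kcal/mol in electronic energy between the minima at the two ends of the path at ωB97M-V/def2-TZVP//B3LYP-D3(BJ)/def2-SVP in the gas phase. For its shift, set against B3LYP-D3(BJ)/def2-SVP, ωB97M-V/def2-TZVP//B3LYP-D3(BJ)/def2-SVP raises the barrier, counted from the minimum at the reactant end of the path, by 2.3 kcal/mol, both in electronic energy in the gas phase.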